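Question: what barrier and reaction energy does each level of theory give for the step below, once the structures are fixed at one level, and how far does each barrier lie from the value at that level?

In `C/[CH:2]=[CH:9]/Cl.O=[N+]([O-])c1ccc([C:4](=[O:7])[O:8][OH:1])cc1>>C[C@H:2]1[C@H:9](Cl)[O:1]1.O=[N+]([O-])c1ccc([C:4]([OH:7])=[O:8])cc1`, C2 carries a methyl group and C9 a chlorine atom, and these two carbons share a double bond. In the second molecule O1 is the outer oxygen of a peroxy chain: it holds H1 and is bonded to O8. O8 sits on the carbonyl carbon C4, whose other oxygen is O7, and C4 stands on a benzene ring with a nitro group at the opposite ring position. In the products O1 bridges C2 and C9, and the former H1 sits on O7. Three bonds form: C2-O1, C9-O1 and H1-O7. Two break: O1-H1 and O1-O8. C2-C9 drops to a single bond, C4-O7 drops to a single bond, and O8-C4 rises to a double bond. The methyl group and the chlorine atom stay on their carbons.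

The step drawn here, read from left to right, is an epoxidation of an alkene by a peracid (the Prilezhaev reaction).

The saddle point of this step and the minima on both sides were optimised at B3LYP-D3(BJ)/def2-SVP in the gas phase. Every other level below is a single point on those structures. How high is the barrier at the level of the optimisation, and what is the reaction energy? What do the other levels give for the same structures?

Unless something else is named, an energy here is an electronic energy at B3LYP-D3(BJ)/def2-SVP in the gas phase and a barrier is counted from the separated molecules. The calculation gives an 11.7 kcal/mol barrier in electronic energy above the separated molecules at B3LYP-D3(BJ)/def2-SVP in the gas phase. The whole step comes with a reaction energy that comes to -51.4 kcal/mol in electronic energy between the separate, relaxed molecules of the two sides at B3LYP-D3(BJ)/def2-SVP in the gas phase.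

The first single point keeps the name of the optimisation level and changes the basis set: B3LYP-D3(BJ)/6-31G(d). Its barrier is a 10.6 kcal/mol barrier in electronic energy above the separated molecules at B3LYP-D3(BJ)/6-31G(d)//B3LYP-D3(BJ)/def2-SVP in the gas phase. For the whole step, this single point yields a reaction energy that comes to -49.7 kcal/mol in electronic energy between the separate, relaxed molecules of the two sides at B3LYP-D3(BJ)/6-31G(d)//B3LYP-D3(BJ)/def2-SVP in the gas phase. With B3LYP-D3(BJ)/def2-SVP as the reference, B3LYP-D3(BJ)/6-31G(d)//B3LYP-D3(BJ)/def2-SVP gives a barrier, counted from the separated molecules, that is 1.1 kcal/mol lower, in electronic energy in the gas phase.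

Now a different name, M06-2X/6-311+G(d,p). On the same structures the calculation arrives at a 24.9 kcal/mol barrier in electronic energy above the separated molecules at M06-2X/6-311+G(d,p)//B3LYP-D3(BJ)/def2-SVP in the gas phase. The step as a whole then has a reaction energy that comes to -57.8 kcal/mol in electronic energy between the separate, relaxed molecules of the two sides at M06-2X/6-311+G(d,p)//B3LYP-D3(BJ)/def2-SVP in the gas phase. With B3LYP-D3(BJ)/def2-SVP as the reference, M06-2X/6-311+G(d,p)//B3LYP-D3(BJ)/def2-SVP gives a barrier, counted from the separated molecules, that is 13.2 kcal/mol higher, in electronic energy in the gas phase.

Two levels remain, and they differ from each other in basis set. What does each give? The one with the basis set already met comes out with a 20.5 kcal/mol barrier in electronic energy above the separated molecules at ωB97X-D/6-311+G(d,p)//B3LYP-D3(BJ)/def2-SVP in the gas phase. Its figure for the whole step is a reaction energy that comes to -55.7 kcal/mol in electronic energy between the separate, relaxed molecules of the two sides at ωB97X-D/6-311+G(d,p)//B3LYP-D3(BJ)/def2-SVP in the gas phase. With B3LYP-D3(BJ)/def2-SVP as the reference, ωB97X-D/6-311+G(d,p)//B3LYP-D3(BJ)/def2-SVP gives a barrier, counted from the separated molecules, that is 8.8 kcal/mol higher, in electronic energy in the gas phase.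

The last single point yields a 23.1 kcal/mol barrier in electronic energy above the separated molecules at ωB97X-D/def2-TZVP//B3LYP-D3(BJ)/def2-SVP in the gas phase. For the whole step, the same single point has a reaction energy that comes to -54.0 kcal/mol in electronic energy between the separate, relaxed molecules of the two sides at ωB97X-D/def2-TZVP//B3LYP-D3(BJ)/def2-SVP in the gas phase. With B3LYP-D3(BJ)/def2-SVP as the reference, ωB97X-D/def2-TZVP//B3LYP-D3(BJ)/def2-SVP gives a barrier, counted from the separated molecules, that is 11.4 kcal/mol higher, in electronic energy in the gas phase.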